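Right, the structures first: `COC[N:4]=[N+:6]=[N-:5].C[C:1](C)=[CH:3][N+](=O)[O-]>>COC[N:4]1[N:6]=[N:5][C@H:3]([N+](=O)[O-])[C:1]1(C)C`.

The forecaster thought that the nitro group on C3 should pull density out of the alkene. The forecaster reasoned that C1 should then be the electrophilic end. I stop there and read the drawing before I go on. The step drawn here, read from left to right, is a 1,3-dipolar cycloaddition of an azide to an alkene. Partner A is `COC[N:4]=[N+:6]=[N-:5]`, which bears N4, N5 and N6, and partner B is `C[C:1](C)=[CH:3][N+](=O)[O-]`, which bears C1 and C3. N4 carries the methoxymethyl group. N6 stands in the middle of the nitrogen chain, and N5 is its far end. C1 carries two methyl groups. C3 carries the nitro group and one hydrogen. Two bonds form: N4-C1 and N5-C3. The product is a five-membered ring.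

Back to the forecaster. The forecaster judged N4 to be the more nucleophilic end of partner A. The forecaster expected N4-C1 to be the shorter of the two forming bonds at the saddle point. It reasoned that C3 would begin to take on carbanion-like character next to the nitro group. The forecaster argued that the two methyl groups on C1 should hold the incoming nitrogen back somewhat. That effect should temper the imbalance between the two bonds and should leave its direction alone.

Then the height of the barrier. The forecaster reasoned that the substitution on the alkene would push the barrier up. It reasoned that the partners would also pay an entropic penalty as they lock into an ordered cycle. Last, the look of the saddle point. The forecaster pictured both bonds as still long and the pi systems as only partly disrupted. It thought that both carbons would have begun to pyramidalize, and it concluded that the transition state should sit centrally.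

I write that down and turn to the calculation. I begin with the path. The path runs in one stage. The saddle point on it carries a single imaginary frequency of 377i cm-1.

What do the two forming bonds look like there? The optimised structure has an N4-C1 distance of 2.07 Å at the transition state. The forecast of 2.15 Å for N4-C1 is 0.08 Å longer than the calculated value and counts as a hit. Its partner bond stands at an N5-C3 distance of 2.16 Å. The forecast of 2.35 Å for N5-C3 is 0.19 Å longer than the calculated value. For scale, the finished ring has an N4-C1 distance of 1.48 Å at the product end of the path and an N5-C3 distance of 1.46 Å.

Now the energies: what follows is free energy (low modes after Grimme, 1 atm) at ωB97M-V/def2-TZVP on geometries from B3LYP-D3(BJ)/def2-SVP in the gas phase, with each barrier counted from the complex of the two partners, wherever nothing else is named. What does it cost to bend both partners into that shape? The electronic distortion energy of partner A at B3LYP-D3(BJ)/def2-SVP in the gas phase, 21.3 kcal/mol, is larger than that of partner B, 12.5 kcal/mol. The distorted partners meet with an electronic interaction energy of -21.5 kcal/mol between the two distorted partners at the transition state at B3LYP-D3(BJ)/def2-SVP in the gas phase.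

Next I want the climb itself. Level after level on the same structures (the saddle point and the minima on both sides, from B3LYP-D3(BJ)/def2-SVP), the barrier in free energy (low modes after Grimme, 1 atm) above the complex of the two partners in the gas phase reads 22.7 kcal/mol at B3LYP-D3(BJ)/def2-SVP, 26.3 kcal/mol at B3LYP/6-31G(d), 25.0 kcal/mol at M06-2X/6-31G(d), 28.7 kcal/mol at M06-2X/def2-TZVP and 26.7 kcal/mol at ωB97M-V/def2-TZVP. The blind forecast of 24.0 kcal/mol for the barrier in free energy (low modes after Grimme, 1 atm) above the complex of the two partners at ωB97M-V/def2-TZVP//B3LYP-D3(BJ)/def2-SVP in the gas phase lies 2.7 kcal/mol under the calculated value. The step as a whole comes with a reaction energy of -16.4 kcal/mol at ωB97M-V/def2-TZVP//B3LYP-D3(BJ)/def2-SVP in the gas phase, in free energy (low modes after Grimme, 1 atm), between the minima at the two ends of the path.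

One question remains: how far along is the saddle point? The charges are IAO charges and the bond orders are of Wiberg's kind, in the IAO basis, at B3LYP-D3(BJ)/def2-SVP. The two forming bonds stand at a bond order of 0.37 for N4-C1 at the transition state and a bond order of 0.34 for N5-C3. N4-C1 has made 39% of its change in bond order, and N5-C3 has made 34% of its change in bond order. The two forming bonds have made 37% of their change in bond order on average. The blind forecast that the transition state would be central does not hold: this is an early transition state.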